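Each of the two molecules carries one bromine atom and one hydrogen atom on its end carbon, and that carbon is doubly bonded to a second carbon that holds the oxygen, as you can read in `O=[C:6]=[CH:2]Br.O=[C:4]=[CH:1]Br>>O=[C:6]1[C@@H:2](Br)[C:4](=O)[C@H:1]1Br`. The step drawn here, read from left to right, is a [2+2] cycloaddition of two ketenes to a cyclobutane-1,3-dione.

Which atoms are which? In one molecule C2 bears the bromine and the hydrogen, and C6 is the carbon doubly bonded to both C2 and its oxygen. In the other, C1 bears the bromine and the hydrogen, and C4 is the carbon doubly bonded to both C1 and its oxygen. You are looking at two copies of one compound, `O=C=CBr`, and the labels tell them apart.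

Which bonds are made? C2-C4 forms, joining the bromine-bearing carbon of one molecule to the oxygen-bearing carbon of the other. C6-C1 forms in the same step and joins the same two kinds of atom the other way round. What becomes of the double bonds between carbons? C2-C6 drops to a single bond, and C1-C4 drops to a single bond. Does any bond break? None does as drawn: the carbon-oxygen double bonds, the carbon-hydrogen bonds and the carbon-bromine bonds all stand in the product.

What is new in `O=[C:6]1[C@H:1](Br)[C:4](=O)[C@@H:2]1Br` is a four-membered ring of carbon atoms, running from C6 to C2 to C4 to C1 and back to C6. C6 and C4 stand opposite each other in it, each bearing its oxygen, and C2 and C1 stand opposite each other, each bearing bromine, hydrogen and two ring carbons. The product is drawn with a defined configuration at C2 and at C1.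

On geometries from B3LYP-D3(BJ)/def2-SVP throughout: electronic energies in the gas phase, with barriers from the separated molecules. This step's barrier reads 18.8 kcal/mol at B3LYP/def2-SVP and 11.8 kcal/mol at B3LYP-D3(BJ)/def2-SVP, a move by -7.0 kcal/mol. The class's own record, 99 steps computed alike: a median move of -6.1 kcal/mol, eight of ten from -8.0 kcal/mol to -4.8 kcal/mol: this step lies inside that span. What to allow for on a next step of this class computed alike: 1.9 kcal/mol around the barrier at B3LYP/def2-SVP with the class's median added, as in eight of ten or more of these steps. On this step itself 18.8 kcal/mol with the median added gives 12.7 kcal/mol, 0.9 kcal/mol from the 11.8 kcal/mol at B3LYP-D3(BJ)/def2-SVP: within that allowance; taken as it is, the barrier at B3LYP/def2-SVP misses that at B3LYP-D3(BJ)/def2-SVP by 7.0 kcal/mol; this step is one of the 99 steps counted.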